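In `C[C:1](C)=[C:8]([C:6](=O)CN)[NH2:5]>>C[C:1](C)([C:6](=O)CN)[C-:8]=[NH2+:5]`, C6-C1 is the bond that forms and C6-C8 the bond that breaks. The steps classed with this one are steps that start from one molecule, taken from a public data set and computed anew; they share one pattern of bonds with it: a carbon-carbon bond forms, a carbon-carbon bond breaks, a carbon-nitrogen single bond becomes a double bond and a carbon-carbon double bond becomes a single bond. In the steps of one class the same bonds change and the same ones share an atom; the members have at most 10 non-hydrogen atoms. The reactant `C[C:1](C)=[C:8]([NH2:5])[C:6](=O)CN` is an open-chain ketone with two amino groups. C1 carries two methyl groups and a double bond to C8. C8 carries the amino group with nitrogen N5 and the carbonyl carbon C6. C6 bears the carbonyl oxygen and a methylene group that ends in the second amino group. C6 stands one bond from C8 and two bonds from C1. The C8-C1 bond drops to a single bond, and the C8-N5 bond rises to a double bond. At the saddle point three of the four labelled atoms form a ring, and the other labelled atom lies outside it. New in the product `C[C:1](C)([C-:8]=[NH2+:5])[C:6](=O)CN` is the quaternary carbon C1, which holds the two methyl groups, C6 and C8. C8 bears a formal negative charge and no hydrogen, with a single bond to C1 and a double bond to N5. N5 bears two hydrogens and a formal positive charge. The two formal charges cancel, leaving a neutral molecule. Measured from the minimum at the reactant end of the path, the two barriers share one level, B3LYP-D3(BJ)/def2-SVP in the gas phase, which also gave geometries and harmonic frequencies; in this class one molecule passes through the saddle point. Zero-point energy is what a molecule's vibrations keep at absolute zero; a barrier takes in its change from starting point to saddle point. This step's barrier: 59.4 kcal/mol in electronic energy, 57.7 kcal/mol with zero-point energy; the correction is -1.7 kcal/mol. 110 steps of the class are counted: their median correction is -2.0 kcal/mol, and four of five run from -2.6 kcal/mol to -1.6 kcal/mol; this step's correction lies inside that range. The rule to carry over: electronic barrier less 2.0 kcal/mol gives the barrier with zero-point energy, within 0.6 kcal/mol for at least four in five counted steps. Tried on this step: 59.4 kcal/mol with 2.0 kcal/mol taken off comes to 57.4 kcal/mol; the calculation gives 57.7 kcal/mol: 0.3 kcal/mol off, inside the margin.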